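Reading the drawn reactants: `CC[CH:9]=[C:7]=O` has an ethyl group and one hydrogen on C9, and its neighbour C7 holds only C9 and an oxygen, with a double bond to each. `O=[C:1]=[CH:4]Cl` carries a chlorine and one hydrogen on C4, and its neighbour C1 holds only C4 and an oxygen, again with a double bond to each. The whole reaction as drawn: `CC[CH:9]=[C:7]=O.O=[C:1]=[CH:4]Cl>>CC[C@@H:9]1[C:7](=O)[C@@H:4](Cl)[C:1]1=O`. The step drawn here, read from left to right, is a [2+2] cycloaddition of two ketenes to a cyclobutane-1,3-dione.

So each molecule brings one substituted carbon, C9 or C4, and one carbon bearing oxygen, C7 or C1. Two bonds form, and both run between the molecules. C9-C1 forms between the ethyl-bearing carbon and the oxygen-bearing carbon of the chlorine compound. C7-C4 forms between the oxygen-bearing carbon of the ethyl compound and the chlorine-bearing carbon. Note the pairing: each new bond links a substituted carbon to an oxygen-bearing one, and C9 and C4 stay unbonded to each other, as do C7 and C1. Inside each molecule there is one further change: C9-C7 drops to a single bond, and C4-C1 drops to a single bond. Nothing breaks in the drawing, and neither the ethyl group nor the chlorine changes its carbon.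

New in `CC[C@@H:9]1[C:7](=O)[C@@H:4](Cl)[C:1]1=O` is a four-membered ring made of carbon alone, with the two ketone carbons C7 and C1 at opposite positions. C9 and C4 are now stereocentres as drawn, each bonded to two ring carbons.

The geometries come from B3LYP-D3(BJ)/def2-SVP; the barriers, electronic energies in the gas phase, count from the separated molecules. -0.4 kcal/mol: by so much this step's barrier moves from M06-2X/def2-TZVP, 11.2 kcal/mol, to ωB97M-V/def2-TZVP, 10.8 kcal/mol. Among the 99 steps of its class computed alike the median move is -0.4 kcal/mol; between -1.3 kcal/mol and +0.2 kcal/mol lie eight of ten: this step lies inside that span. The class's median move, -0.4 kcal/mol, is small: what counts on a next step of this class computed alike is the allowance: the barrier at M06-2X/def2-TZVP with the median added came within 0.9 kcal/mol of the barrier at ωB97M-V/def2-TZVP in eight of ten or more of these steps. On this step itself 11.2 kcal/mol with the median added gives 10.8 kcal/mol, 0.0 kcal/mol from the 10.8 kcal/mol at ωB97M-V/def2-TZVP: within that allowance; without the median added the miss is 0.4 kcal/mol; this step is itself among the 99 steps counted.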